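Question: for the ring closure `C(O[CH3:1])=[N+:9]=[CH-:2]>>C1=[N:9][CH2:2][CH2:1]O1`, what would be forecast from the structures alone for the barrier, for the lengths of C1-H1 and C1-C2 at the transition state and for its position, and what does the calculation give on each item?

The forecaster could see the two drawn structures and the bonds that change. It could see no energy, no length and no bond order. The reactant `[CH-:2]=[N+:9]=CO[CH3:1]` is an open chain. Its terminal carbon C2 carries the formal negative charge, its neighbour N9 the formal positive charge, and the next carbon bears a methoxy group whose methyl carbon is C1. The product `C1=[N:9][CH2:2][CH2:1]O1` is a ring of five atoms. Between the two drawings C1-H1 breaks, C2-H1 forms and C1-C2 forms, so H1 stands on C1 in the reactant and on C2 in the product, while the new carbon-carbon bond closes the ring.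

The forecaster pictured C2 as a carbene-like centre that inserts into the methyl carbon-hydrogen bond. It reasoned that the oxygen next to C1 makes C1-H1 easy to polarise toward C2, and that this should bring the barrier down. It argued that delocalisation of the negative charge over the chain should damp this reactivity, so the barrier was expected to be moderate and not negligible. The forecaster thought that the closed ring would be much more stable than the charged open chain. From this it concluded that the transition state should be early. On the geometry, the forecaster assumed that the empty orbital on C2 engages the hydrogen, and that C1-C2 would be long at the transition state. C1-H1 was expected to be stretched only a little.

The energies at ωB97X-D3/def2-TZVP are electronic energies in the gas phase, each side as the set optimised it: the energies and the saddle point come from the data set of Grambow, Pattanaik and Green, which checked that the motion of the imaginary mode fits the bonds that change and reports no path followed down from the saddle point. Ours, at B3LYP-D3(BJ)/def2-SVP on the set's geometries, are the bond orders (Wiberg, IAO basis), the IAO charges and any energy named at that level. The set lists the step the other way round, so the barrier at the set's level is counted from the set's energies of the saddle point and of the side told here as the reactant.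

Now the geometry of the saddle point, where the reacting atoms C1, C2 and H1 form a ring of three atoms. The bond that breaks comes with C1-H1 at 1.09 Å in the reactant, and the optimised saddle point has C1-H1 at 1.45 Å at the transition state. For this stretch, the forecast of 1.28 Å for C1-H1 came out 0.17 Å too short. The hydrogen's new partner is close by: C2-H1 at the transition state, 1.21 Å, is shorter than C1-H1, 1.45 Å. The ring-closing contact is found as C1-C2 at 2.36 Å at the transition state, to be set beside C1-C2 at 1.54 Å in the product. On that distance, the blind forecast of 2.35 Å for C1-C2 at the transition state came out 0.01 Å too short, which counts as a hit. The motion at the saddle point has a single imaginary frequency of 1090i cm-1.

The bond orders say how much of each change is there. On the two bonds to hydrogen: C1-H1 has made 67% of its change in bond order at the transition state, and C2-H1 has made 66% of its change in bond order. For the carbon-carbon bond, C1-C2 has made 40% of its change in bond order. The neighbouring bond to nitrogen shows a bond order of 1.46 for C2-N9. On average the three forming and breaking bonds stand at 58% of their change in bond order. As to the position, the blind forecast that the transition state would be early does not hold: the transition state is central.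

The energies come next. The ring closure has a reaction energy that comes to -60.3 kcal/mol. The way back faces a reverse barrier of 85.9 kcal/mol above the product. In the forward direction the computed saddle point stands for a barrier of 25.6 kcal/mol above the reactant. The blind forecast of 20.0 kcal/mol for the barrier came out 5.6 kcal/mol too low.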